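In the left-hand molecule of `C[C:5]#[N+:2][CH2-:3].C/[N:9]=[CH:4]/CC(F)(F)F>>C[C:5]1=[N:2][CH2:3][N:9](C)[C@@H:4]1CC(F)(F)F`, a methyl group sits on C5 and the methylene carbon C3 sits on N2. In the other molecule, a methyl group sits on N9, while C4 carries one hydrogen and a methylene group that bears the trifluoromethyl group. The step drawn here, read from left to right, is a 1,3-dipolar cycloaddition of a nitrile ylide to an imine.

Where do the formal charges stand? The ylide has the positive charge on N2 and the negative charge on C3, and a triple bond joins C5 to N2. The imine has no formal charge, and a double bond joins C4 to N9.

Which bonds change? C5-C4 forms, linking the carbon with the methyl group to the imine carbon. C3-N9 forms, linking the methylene carbon to the imine nitrogen. C4-N9 drops to a single bond.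

What is new in the product? The two new bonds close a five-membered ring. The ring carries no formal charge, and a double bond now joins C5 to N2. C4 is now a stereocentre, and N9 bears three single bonds.

In this class two molecules meet at the saddle point; level, geometries and harmonic frequencies: B3LYP-D3(BJ)/def2-SVP; ideal gases, 298.15 K, 1 atm each; barriers count from the separated molecules. Zero-point energy, thermal enthalpy and entropy all change on the way up; the first two changes, and minus the temperature times the third, make the electronic barrier a free energy of activation. This step's barrier is 2.8 kcal/mol in electronic energy and 16.1 kcal/mol in free energy: a correction of +13.3 kcal/mol. Taken alone the entropy term amounts to +12.4 kcal/mol; joining two freely moving molecules into one unit at the saddle point trades translation and rotation for vibration.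

Among 30 steps of this class the correction runs from +12.9 kcal/mol to +14.8 kcal/mol in four cases of five, with +13.4 kcal/mol as its median; the step told here lies inside that range. With 13.4 kcal/mol added, the electronic barrier met the barrier in free energy within 1.4 kcal/mol in at least four of five counted steps; the same serves for a further step of the class. Tried on this step: 2.8 kcal/mol and 13.4 kcal/mol add up to 16.2 kcal/mol; the calculation gives 16.1 kcal/mol: 0.1 kcal/mol off, inside the margin.

How often such an estimate holds was counted on some computed cases of the class; for further cases it may hold less often.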